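The groups around the reacting atoms can be read straight from the drawing of `O=c1o[cH:3][cH:7][cH:9][c:4]1C(F)(F)F.FC(F)(F)[C:8]#[CH:5]>>O=C1O[C@@H:3]2[CH:7]=[CH:9][C@@:4]1(C(F)(F)F)[C:8](C(F)(F)F)=[CH:5]2`. On the ring, C3 carries a hydrogen and is bonded to the ring oxygen. C4 carries a trifluoromethyl group and is bonded to the carbonyl carbon. On the alkyne, C8 carries a second trifluoromethyl group and C5 carries a hydrogen.

The step drawn here, read from left to right, is a Diels-Alder reaction of a 2-pyrone with an alkyne.

The new bonds are C4-C8 and C3-C5, and no bond is drawn as breaking. The ester group stays in the product as a bridge between C3 and C4, and C9-C7 is drawn there as a double bond, while C5-C8 drops from a triple to a double bond and C3-C7 and C4-C9 become single bonds.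

The forecaster reasoned that the carbonyl and the trifluoromethyl group on C4 left the ring poor in electrons. It reasoned that the trifluoromethyl group on C8 left the alkyne poor in electrons as well. Two such partners would pair badly, and the forecaster argued that this pairing would govern the height of the barrier. The forecaster mistook C3 for the richer end of the diene because it stood next to the ring oxygen, which in fact enriches the far end, C4. It judged that C5 was bare and electrophilic. The forecaster thought that joining C4 to C8 would be unfavourable because each carried a trifluoromethyl group. The forecaster concluded that C3-C5 would form first and that C4-C8 would lag. The forecaster expected one transition state with no intermediate on the path. It judged that this transition state would be central.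

Now the calculation. Barriers are counted from the complex of the two partners; unless something else is named they are given in electronic energy, in the gas phase, at B3LYP-D3(BJ)/def2-SVP. Throughout, by bond order is meant the Wiberg bond order in the IAO basis.

Watch C4-C8 and C3-C5 along the path: at 1% of the stretch of the path in which the bonds change the electronic energy at B3LYP-D3(BJ)/def2-SVP in the gas phase is 13.1 kcal/mol above the complex of the two partners, with C4-C8 at 2.76 Å (bond order 0.04), C3-C5 at 2.60 Å (0.06).

Where does the transition state lie? The transition state comes at 38% of the stretch of the path in which the bonds change. The blind forecast that the transition state would be central does not hold: judged by how far the bond changes have come at the transition state, 33% on average (under 40% early, over 60% late), the transition state is early; the per cent of the stretch says where it lies on the way, which is another measure.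

The height of the climb comes out as a barrier of 27.2 kcal/mol in electronic energy above the complex of the two partners at ωB97M-V/def2-TZVP//B3LYP-D3(BJ)/def2-SVP in the gas phase. Beside it stands a barrier of 24.1 kcal/mol in electronic energy above the complex of the two partners at B3LYP-D3(BJ)/def2-SVP in the gas phase. The blind forecast of 25.0 kcal/mol for the barrier in electronic energy above the complex of the two partners at B3LYP-D3(BJ)/def2-SVP in the gas phase was 0.9 kcal/mol too high, which counts as a hit.

Do the two new bonds change together or one after the other? C3-C5 reaches half of its change at 45% of the stretch of the path in which the bonds change, and C4-C8 reaches half of its change at 54% of that stretch. On the sequence, the blind forecast that C3-C5 would change before C4-C8 along the path has the numbers leaning in its favour: they put C3-C5 ahead, though not by enough on every measure for a firm call. As for the shape of the path, the forecast that the path would run in one stage holds: the path runs in one stage.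

Back to C4-C8 and C3-C5: at 98% of the stretch of the path in which the bonds change the electronic energy at B3LYP-D3(BJ)/def2-SVP in the gas phase is 19.3 kcal/mol below the complex of the two partners, with C4-C8 at 1.73 Å (bond order 0.88), C3-C5 at 1.54 Å (0.97).

The point at 98% of that stretch is not the path's end: its energy stands 15.5 kcal/mol above the minimum at the product end of the path. The calculation gives a reaction energy of -34.8 kcal/mol in electronic energy between the minima at the two ends of the path at B3LYP-D3(BJ)/def2-SVP in the gas phase.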